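What does one methyl group on the carbinol carbon do to the ring-opening carboxylation of a small hydroxy imine?

The parent reaction is `[H]/N=[C:2]1/C[CH:3]1[OH:9].O=[C:5]=[O:1]>>[H]/N=[C:2](/C[CH:3]=[O:9])[C:5](=O)[OH:1]`. The three-membered ring of `[H]/N=[C:2]1/C[CH:3]1[OH:9]` meets carbon dioxide, `O=[C:5]=[O:1]`. C5-C2 forms and O1-H9 forms, while C2-C3 breaks and O9-H9 breaks. C3-O9 rises to a double bond and C5-O1 drops to a single bond. At the transition state the reacting atoms form a ring of six atoms. The product is the open-chain acid `[H]/N=C(/CC=O)C(=O)O`.

In the second reaction, `[H]/N=[C:2]1/C[C:3]1(C)[OH:9].O=[C:5]=[O:1]>>[H]/N=[C:2](/C[C:3](C)=[O:9])[C:5](=O)[OH:1]`, the hydrogen on C3 is replaced by a methyl group, giving `[H]/N=[C:2]1/C[C:3]1(C)[OH:9]` as the starting ring. The change sits directly on a reacting atom: C3 is one end of the ring bond that breaks, and it carries O9. How high is each barrier? How far has each bond come at the top, and where does the charge sit?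

A word on bookkeeping: barriers are counted from the complex of the two partners; unless something else is named they are given in electronic energy, in the gas phase, at ωB97M-V/def2-TZVP//B3LYP-D3(BJ)/def2-SVP. In the calculation, going from the hydrogen member to the methyl member lowers the barrier in electronic energy above the complex of the two partners at ωB97M-V/def2-TZVP//B3LYP-D3(BJ)/def2-SVP in the gas phase by 4.5 kcal/mol, from 45.6 kcal/mol to 41.1 kcal/mol.

Now the two transition states. For what comes next, the bond orders are of Wiberg's kind, in the IAO basis and the charges are IAO charges, at B3LYP-D3(BJ)/def2-SVP.

The methyl group stands on C3. What charge does that carbon carry at the top? The computed answer is that the charge on C3 at the transition state of the hydrogen member, 0.22 e, is more negative than that at the transition state of the methyl member, 0.37 e. Its ring neighbour comes next: the hydrogen member shows C2 with a charge of 0.04 e at the transition state of the hydrogen member, and the methyl member shows C2 with a charge of 0.02 e at the transition state of the methyl member.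

O9 hangs on C3 and must hand over H9. On the giving side, the share of its change in bond order that O9-H9 has made at the transition state of the methyl member, 30%, is smaller than that at the transition state of the hydrogen member, 40%. On the receiving side, the share of its change in bond order that O1-H9 has made at the transition state of the methyl member, 28%, is smaller than that at the transition state of the hydrogen member, 37%.

How does the proton transfer stand against the ring opening within each member? With hydrogen on C3, at the transition state of the hydrogen member, C2-C3 is further along than O9-H9, and O9-H9 and O1-H9 are about equally far along at the transition state of the hydrogen member. With methyl on C3, C2-C3 is further along than O9-H9 at the transition state of the methyl member, and at the transition state of the methyl member, O9-H9 and O1-H9 are about equally far along.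

For the remaining quantities, the two members are about the same in the share of its change in bond order that C5-C2 has made, the share of its change in bond order that C2-C3 has made, the charge on O9, the charge on H9, the charge on O1 and the charge on C5, all at the transition state.

Where does each step end? At the product side, the reaction energy in electronic energy between the minima at the two ends of the path at ωB97M-V/def2-TZVP//B3LYP-D3(BJ)/def2-SVP in the gas phase for the methyl member, -28.9 kcal/mol, is lower than that for the hydrogen member, -23.5 kcal/mol.

Finally the barriers as the geometry's own method has them. The hydrogen member has a barrier of 37.6 kcal/mol in electronic energy above the complex of the two partners at B3LYP-D3(BJ)/def2-SVP in the gas phase for the hydrogen member. The methyl member has a barrier of 33.8 kcal/mol in electronic energy above the complex of the two partners at B3LYP-D3(BJ)/def2-SVP in the gas phase for the methyl member.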